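Note to self, one step to keep in my head: `FC(F)(F)c1ccc([C:5]2=[CH:9][C@H:2]3O[C@@H:1]2[CH:6]=[CH:8]3)cc1>>FC(F)(F)c1ccc([C:5]#[CH:9])cc1.o1[cH:2][cH:8][cH:6][cH:1]1`.

The forecaster pictured the reactant as the adduct that furan and the aryl alkyne would give. As drawn, from left to right, this step is a retro-Diels-Alder loss of an alkyne from a 7-oxanorbornadiene to a furan.

Read the drawing before anything else. The oxygen bridges C1 and C2. C1 also carries C5 and C6, and C2 also carries C9 and C8. C5 bears a phenyl ring with a trifluoromethyl group in the para position, and C9 bears a hydrogen. C1-C5 and C2-C9 are the two bonds that break. C5-C9 rises to a triple bond. C8-C6 drops to a single bond, and C2-C8 and C6-C1 gain double-bond character in the furan.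

For the height of the barrier, the forecaster reasoned that regaining the furan would drive the step. It argued that the cost of forming an alkyne would offset part of that gain. It also thought that furan would be easily regenerated. From this balance it guessed a single value for the barrier.

The forecaster expected the aryl group on C5 to make the breaking uneven. Partial cleavage of C1-C5 should leave radical or allyl-type character on C5. The forecaster reasoned that the aryl ring and its trifluoromethyl group would stabilize that character by delocalization. So C1-C5 should be the longer bond at the transition state, and C2-C9 should trail it, since its carbon bears only hydrogen. Both bonds should be stretched well beyond a normal single bond and still be far from broken. The forecaster judged that the step would be close to thermoneutral, so the transition state should be central.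

Now the calculation, starting from the bicycle. The optimised reactant has C2-C9 at 1.54 Å at the reactant end of the path and C1-C5 at 1.56 Å.

The saddle point carries a single imaginary frequency of 472i cm-1. On the hydrogen-bearing side, the optimised structure has C2-C9 at 1.92 Å at the transition state; the forecast of 2.15 Å for C2-C9 came out 0.23 Å too long. The aryl side comes in with C1-C5 at 2.41 Å, and the forecast of 2.35 Å for C1-C5 came out 0.06 Å too short, which counts as a hit. In the motion across the saddle, C2-C9 makes up 68% of the stretching of the two breaking bonds in the imaginary mode, and C1-C5 makes up 32% of the stretching of the two breaking bonds in the imaginary mode.

Next question: how far has each bond come? Charges are IAO charges and bond orders are Wiberg bond orders in the IAO basis, at B3LYP-D3(BJ)/def2-SVP. The two breaking bonds stand with C2-C9 with a bond order of 0.53 at the transition state and C1-C5 with a bond order of 0.27. The alkyne end has C5-C9 with a bond order of 2.33. The furan ring has C2-C8 with a bond order of 1.24, C6-C1 with a bond order of 1.35 and C8-C6 with a bond order of 1.53. C2-C9 has made 46% of its change in bond order, and C1-C5 has made 72% of its change in bond order. The two breaking bonds have made 59% of their change in bond order on average, with a synchronicity of 0.78 at the transition state. On the position of the saddle along the path: the blind forecast that the transition state would be central holds: the saddle point is central. The path runs in one stage, and at the transition state, C2-C9 is less advanced than C1-C5.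

That leaves the energies. What follows is electronic energy at ωB97M-V/def2-TZVP on geometries from B3LYP-D3(BJ)/def2-SVP in the gas phase wherever nothing else is named, with each barrier counted from the minimum at the reactant end of the path. Across the whole step, the calculation gives a reaction energy of 9.4 kcal/mol in electronic energy between the minima at the two ends of the path at ωB97M-V/def2-TZVP//B3LYP-D3(BJ)/def2-SVP in the gas phase. At this level and between these minima, the step is more uphill than the forecaster's guess of close to thermoneutral.

Then the climb itself: in the calculation, on the geometries optimised at B3LYP-D3(BJ)/def2-SVP, the saddle point's and those of the minima on both sides, the barrier in electronic energy above the minimum at the reactant end of the path in the gas phase comes to 34.6 kcal/mol at B3LYP-D3(BJ)/def2-SVP, 35.3 kcal/mol at B3LYP/6-31G(d), 37.4 kcal/mol at M06-2X/def2-TZVP, 41.3 kcal/mol at ωB97X-D/6-311+G(d,p) and 41.5 kcal/mol at ωB97M-V/def2-TZVP. The blind forecast of 34.0 kcal/mol for the barrier in electronic energy above the minimum at the reactant end of the path at ωB97M-V/def2-TZVP//B3LYP-D3(BJ)/def2-SVP in the gas phase came out 7.5 kcal/mol too low.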